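Bonds to keep track of in `c1c[c:2]([C:7](=[O:8])[N-:1][Cl:9])co1>>c1c[c:2]([N:1]=[C:7]=[O:8])co1.[Cl-:9]`: C2-N1 forms, C2-C7 breaks and N1-Cl9 breaks. As drawn, from left to right, this step is a Hofmann rearrangement of an N-haloamide anion to an isocyanate and a halide ion. Reading the drawing: the reactant has a five-membered ring with one oxygen, and the ring carbon C2 carries the carbonyl carbon C7. C7 holds O8 and N1, and N1 holds Cl9 and the negative charge. On the right, C2 is attached to N1, and the chain runs on through C7 to O8, with double bonds as drawn. C7-N1 rises to a double bond. Cl9 leaves as the chloride ion, and the negative charge goes with it.

Note to self: one saddle point can carry several numbers, all correct, and each needs its label. How high is the saddle point of this step? Which number gets called the barrier? How far does that number move when the kind of energy changes, when the level changes, when the medium changes?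

Barriers are counted from the reactant at its lowest located minimum; the geometries were optimised in that medium too; unless something else is named they are given in electronic energy, in a conductor-like polarizable continuum model of water, at ωB97M-V/def2-TZVP//B3LYP-D3(BJ)/ma-def2-SVP (with p functions on hydrogen). For the bare electronic energy, the calculation gives a 23.8 kcal/mol barrier in electronic energy above the reactant at its lowest located minimum at ωB97M-V/def2-TZVP//B3LYP-D3(BJ)/ma-def2-SVP (with p functions on hydrogen) in a conductor-like polarizable continuum model of water. That is the starting point for the chain of kinds that comes next.

Zero-point energy is the vibrational energy a molecule keeps even in its lowest vibrational state. With that term in, this step has a 22.0 kcal/mol barrier in electronic energy with zero-point energy above the reactant at its lowest located minimum at ωB97M-V/def2-TZVP//B3LYP-D3(BJ)/ma-def2-SVP (with p functions on hydrogen) in a conductor-like polarizable continuum model of water. Going on to enthalpy, the step has a 22.3 kcal/mol barrier in enthalpy above the reactant at its lowest located minimum at ωB97M-V/def2-TZVP//B3LYP-D3(BJ)/ma-def2-SVP (with p functions on hydrogen) in a conductor-like polarizable continuum model of water. Free energy is the next stop, and there the calculation puts the step at a 21.6 kcal/mol barrier in free energy (harmonic, 1 atm) above the reactant at its lowest located minimum at ωB97M-V/def2-TZVP//B3LYP-D3(BJ)/ma-def2-SVP (with p functions on hydrogen) in a conductor-like polarizable continuum model of water. Two switches remain, the low modes and the standard state. Switching the low modes alone leaves a 21.6 kcal/mol barrier in free energy (low modes after Grimme, 1 atm) above the reactant at its lowest located minimum at ωB97M-V/def2-TZVP//B3LYP-D3(BJ)/ma-def2-SVP (with p functions on hydrogen) in a conductor-like polarizable continuum model of water. Switching the standard state alone leaves a 21.6 kcal/mol barrier in free energy (harmonic, 1 M) above the reactant at its lowest located minimum at ωB97M-V/def2-TZVP//B3LYP-D3(BJ)/ma-def2-SVP (with p functions on hydrogen) in a conductor-like polarizable continuum model of water. With both switched, the step stands at a 21.6 kcal/mol barrier in free energy (low modes after Grimme, 1 M) above the reactant at its lowest located minimum at ωB97M-V/def2-TZVP//B3LYP-D3(BJ)/ma-def2-SVP (with p functions on hydrogen) in a conductor-like polarizable continuum model of water.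

Now the level, with the geometries kept as they are. The barrier in electronic energy above the reactant at its lowest located minimum in a conductor-like polarizable continuum model of water, always with the saddle point and the minima on both sides as optimised at B3LYP-D3(BJ)/ma-def2-SVP (with p functions on hydrogen), comes to 16.3 kcal/mol at B3LYP-D3(BJ)/ma-def2-SVP (with p functions on hydrogen), 24.4 kcal/mol at M06-2X/def2-TZVP, 22.4 kcal/mol at ωB97X-D/def2-TZVP and 23.8 kcal/mol at ωB97M-V/def2-TZVP.

Last come the solvent shifts, one for each continuum. Going from the gas phase to a conductor-like polarizable continuum model of dichloromethane at B3LYP-D3(BJ)/ma-def2-SVP (with p functions on hydrogen), both on the geometries optimised in a conductor-like polarizable continuum model of water, in electronic energy, lowers the barrier, counted from the reactant at its lowest located minimum, by 6.7 kcal/mol. Next to that, going from the gas phase to a conductor-like polarizable continuum model of acetonitrile at B3LYP-D3(BJ)/ma-def2-SVP (with p functions on hydrogen), both on the geometries optimised in a conductor-like polarizable continuum model of water, in electronic energy, lowers the barrier, counted from the reactant at its lowest located minimum, by 7.8 kcal/mol. To close this set, going from the gas phase to a conductor-like polarizable continuum model of water at B3LYP-D3(BJ)/ma-def2-SVP (with p functions on hydrogen), both on the geometries optimised in a conductor-like polarizable continuum model of water, in electronic energy, lowers the barrier, counted from the reactant at its lowest located minimum, by 8.0 kcal/mol.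

Where does the step lead? The step shows a reaction energy of -43.3 kcal/mol in electronic energy between the minima at the two ends of the path at B3LYP-D3(BJ)/ma-def2-SVP (with p functions on hydrogen) in a conductor-like polarizable continuum model of water. The step also shows a reaction energy of -34.6 kcal/mol in electronic energy between the minima at the two ends of the path at ωB97M-V/def2-TZVP//B3LYP-D3(BJ)/ma-def2-SVP (with p functions on hydrogen) in a conductor-like polarizable continuum model of water.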